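`C/[N:6]=[N+:5](\C)[N-:3]C(=O)C(F)(F)F.Cl[C:7]#[CH:1]>>C[N:6]1[N:5](C)[N:3](C(=O)C(F)(F)F)[CH:1]=[C:7]1Cl`

`C/[N:6]=[N+:5](\C)[N-:3]C1CCC1.Cl[C:7]#[CH:1]>>C[N:6]1[N:5](C)[N:3](C2CCC2)[CH:1]=[C:7]1Cl`

One class holds both reactions shown: taken from left to right as drawn, either one is a 1,3-dipolar cycloaddition of an azimine to an alkyne.

The trifluoroacetyl member and the cyclobutyl member share one alkyne and one azimine framework. On the left-hand side of each stand two molecules: chloroacetylene, with chlorine on C7 and hydrogen on C1, and an open-chain azimine built on N6, N5 and N3, in which N6 and N5 each carry a methyl group. As drawn, N5 bears a positive formal charge and N3 a negative one. On the right-hand side of each stands one neutral molecule, a five-membered ring of N6, N5, N3, C1 and C7. The right-hand side has two bonds that the left-hand side lacks: N6-C7 and N3-C1. The N6-N5 double bond drops to a single bond, and C7-C1 drops from a triple to a double bond. The one group that is changed is the substituent on N3. In the trifluoroacetyl member, N3 carries a trifluoroacetyl group through its carbonyl carbon; in the cyclobutyl member, N3 carries a cyclobutyl ring through one ring carbon. On both sides of both reactions this group sits directly on N3, an atom that gains a new bond.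

The same structures, those optimised in the gas phase, are used in both media; the level B3LYP-D3(BJ)/def2-SVP and electronic energy are common to the four reaction energies; right-hand side less left-hand side, taken between the separate, relaxed molecules of the two sides: that is either member's reaction energy; reaction energies are ranked with their signs, the more negative being the lower, and not ranked at 1.0 kcal/mol or less apart.

For the reaction energy in the gas phase the calculation returns -69.6 kcal/mol for the trifluoroacetyl member and -60.1 kcal/mol for the cyclobutyl member; the difference comes to 9.5 kcal/mol, and the lower value belongs to the trifluoroacetyl member.

In a conductor-like polarizable continuum model of acetonitrile the trifluoroacetyl member shows a reaction energy of -60.8 kcal/mol, the cyclobutyl member one of -55.5 kcal/mol; the two differ by 5.3 kcal/mol, with the trifluoroacetyl member the lower.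

The difference, the cyclobutyl member's reaction energy less the trifluoroacetyl member's, is what a formal exchange would cost or give: the cyclobutyl member's reaction forwards together with the trifluoroacetyl member's backwards.

From the gas phase to the conductor-like model of acetonitrile, +8.8 kcal/mol is the shift of the trifluoroacetyl member's reaction energy and +4.6 kcal/mol that of the cyclobutyl member's; that takes the difference from +9.5 kcal/mol to +5.3 kcal/mol: a change of 4.2 kcal/mol.

The count for this class covers 570 pairs built from 377 reactions: the median sizes are 6.7 kcal/mol for the shift of a reaction energy and 1.4 kcal/mol for the change of a difference; in eight pairs out of ten the change stays at 3.1 kcal/mol or less; a lower member is named in the gas phase in 447 pairs; in the conductor-like model of acetonitrile that member stays lower in 399, gives way in 4, and the call is too close in 44; this pair was itself counted.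

If the pair is a new one of this class, estimate the difference in the conductor-like model of acetonitrile by the one in the gas phase; eight times out of ten the two lie within 3.1 kcal/mol; the lower member stays the lower in 399 of 447 pairs that can be ranked; for a single reaction energy the median shift is 6.7 kcal/mol, two times the difference's 1.4 kcal/mol or more; agreement between the two settings is counted; the accuracy of the continuum model is a separate matter.

In this pair the difference changes by 4.2 kcal/mol, outside the rule's 3.1 kcal/mol; the trifluoroacetyl member stays the lower member, in the gas phase and in the conductor-like model of acetonitrile.

How often such an estimate holds was counted on some computed cases of the class; for further cases it may hold less often.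

On the same geometries the more reliable ωB97M-V/def2-TZVP gives gas-phase reaction energies of -66.9 kcal/mol for the trifluoroacetyl member and -60.0 kcal/mol for the cyclobutyl member.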